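Put yourself where the forecaster stood. It had the structures, the bonds that change, the level, the medium and the question, and it had no number of the calculation: no energy, no length, no bond order. So what is on the table? Here is the step as drawn, with labels on the reacting atoms: `C[C@@:5]12[CH:11]=[CH:10][C@@H:3]([CH2:4][CH2:6]1)[C:8](C#N)=[C:7]2C>>C[c:5]1[cH:11][cH:10][cH:3][c:8](C#N)[c:7]1C.[CH2:4]=[CH2:6]`. As drawn, from left to right, this step is a retro-Diels-Alder loss of an alkene from a bicyclooctadiene to an arene.

Read the left side slowly, the way you would at the board. C5 is a bridgehead carrying a methyl group, and it is bonded to C11, C7 and C6. C3 is the other bridgehead, it carries a hydrogen, and it is bonded to C10, C8 and C4. Three bridges run between them. One is the pair C11 and C10, joined by a double bond. A second is the pair C7 and C8, also joined by a double bond; C7 carries a methyl group and C8 the cyano group. The third is the pair C4 and C6, two methylene carbons joined by a single bond. Which bonds have to go? C5-C6 and C3-C4 break. The pair C4 and C6 leaves as the alkene `C=C`, and the rest of the skeleton ends up in the arene `Cc1cccc(C#N)c1C`.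

What would someone make of this with no computer at hand? The forecaster reasoned that the pi system growing in the new ring would pay for the two sigma bonds being lost. It reasoned that both bonds would still have to stretch before that payment arrives, and it expected a barrier from that balance. The forecaster thought the two bridgeheads unequal. It reasoned that the methyl group on C5 would stabilise developing radical or charge character better than the lone hydrogen on C3 would. It thought the cyano group on C8 would do less for C3 than the methyl group would do for C5. The forecaster expected C5-C6 to be the longer of the two breaking bonds at the transition state, and it guessed a length for each. And the look of the transition state? The forecaster concluded that stretched bonds beside a pi system only partly formed would place it central on the path.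

Now the calculation, bond by bond. Take C5-C6, with a C5-C6 distance of 1.58 Å at the reactant end of the path. The same bond then reaches a C5-C6 distance of 2.15 Å at the transition state. The forecast of 2.32 Å for C5-C6 came out 0.17 Å too long. Cross over to the other bridgehead, where the optimised structure has a C3-C4 distance of 1.57 Å at the reactant end of the path. This bond then reaches a C3-C4 distance of 2.07 Å at the transition state. The forecast of 2.24 Å for C3-C4 came out 0.17 Å too long.

So how high is the climb to that structure? Unless something else is named, barriers are counted from the reactant at its lowest located minimum and given in electronic energy, in the gas phase, at M06-2X/def2-TZVP//B3LYP-D3(BJ)/def2-SVP. Over the whole step, you get a reaction energy of 1.3 kcal/mol at M06-2X/def2-TZVP//B3LYP-D3(BJ)/def2-SVP in the gas phase, in electronic energy, between the separate, relaxed molecules of the two sides. What of a surrounding medium? The barrier, counted from the reactant at its lowest located minimum, moves by 0.5 kcal/mol on the way from the gas phase into the SMD (solvation model based on density) continuum model of toluene, at B3LYP-D3(BJ)/def2-SVP, in electronic energy: the two values count as about the same. Try a second medium: the barrier, counted from the reactant at its lowest located minimum, moves by 0.2 kcal/mol on the way from the gas phase into the SMD (solvation model based on density) continuum model of acetonitrile, at B3LYP-D3(BJ)/def2-SVP, in electronic energy: the two values count as about the same. Now the height of the barrier itself, functional by functional. One set of structures, the saddle point and the minima on both sides as optimised at B3LYP-D3(BJ)/def2-SVP, gives a barrier in electronic energy above the reactant at its lowest located minimum in the gas phase of 29.5 kcal/mol at B3LYP-D3(BJ)/def2-SVP, 33.6 kcal/mol at PBE0-D3(BJ)/def2-TZVP, 36.0 kcal/mol at ωB97M-V/def2-TZVP, 36.6 kcal/mol at ωB97X-D/6-311+G(d,p) and 32.8 kcal/mol at M06-2X/def2-TZVP. The blind forecast of 37.0 kcal/mol for the barrier in electronic energy above the reactant at its lowest located minimum at M06-2X/def2-TZVP//B3LYP-D3(BJ)/def2-SVP in the gas phase came out 4.2 kcal/mol too high.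

What remains is the look of the transition state, so ask how far each bond has come. The charges are IAO charges and the bond orders are of Wiberg's kind, in the IAO basis, at B3LYP-D3(BJ)/def2-SVP. The path has a single stage. The bond order of C3-C4 at the transition state, 0.49, is larger than that of C5-C6, 0.43. Around C5 the ring has a bond order of 1.20 for C5-C11 at the transition state and a bond order of 1.18 for C5-C7. Around C3 it has a bond order of 1.21 for C10-C3 and a bond order of 1.15 for C3-C8. The ring's remaining two bonds show a bond order of 1.67 for C11-C10 and a bond order of 1.52 for C8-C7. Between the two leaving carbons you find a bond order of 1.43 for C4-C6. Put the two breaking bonds on one scale and you get a synchronicity of 0.95 at the transition state. C5-C6 has covered 54% of the way to its product bond order at the transition state, and C3-C4 has covered 49% of the way to its product bond order. On average the two breaking bonds stand at 51% of their change in bond order. Then the position on the path: the blind forecast that the transition state would be central holds: the transition state is central.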